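The carbons of the bonds that change in this step carry their atom labels in the reaction as drawn: `C[C:1]1=[CH:7][CH2:6][CH:8]=[C:10](c2cc(F)cc(F)c2)[CH2:4]1>>C[c:1]1[cH:7][cH:6][cH:8][c:10](-c2cc(F)cc(F)c2)[cH:4]1.[H][H]`. As drawn, from left to right, this step is a loss of dihydrogen from a cyclohexa-1,4-diene to an arene. One bond has to form, H6-H4, and two have to break, C6-H6 and C4-H4. The reactant is a ring of six carbon atoms, running C1, C7, C6, C8, C10, C4 and back to C1. Its two double bonds are C7-C1 and C10-C8. C6 stands between C7 and C8, and C4 between C10 and C1; both are methylene carbons, and each path round the ring from C6 to C4 passes two further carbons. H6 is one of the two hydrogens on C6 and H4 one of the two on C4, so the two atoms of the new bond are drawn on ring carbons that are not bonded to each other. Neither methylene carbon carries anything but hydrogen and its two ring neighbours. The substituents stand on the neighbours of C4: C1 bears a methyl group, and C10 bears a difluorophenyl ring through a single bond, with its two fluorine atoms meta to that link. C7 and C8, the neighbours of C6, each bear one hydrogen. Around the ring, C6-C7, C6-C8, C1-C4 and C4-C10 are drawn single on the left and gain double-bond character, while C7-C1 and C10-C8 are drawn double on the left and stand as bonds of a benzene ring on the right. New in the product are that benzene ring, in which C6 and C4 each bear one hydrogen and C4 stands between the methyl-bearing C1 and the aryl-bearing C10, and the free molecule of dihydrogen built from H6 and H4. Both barriers are electronic energies in the gas phase, counted from the reactant at its lowest located minimum, on geometries from B3LYP-D3(BJ)/def2-SVP. 46.5 kcal/mol at B3LYP-D3(BJ)/def2-SVP, 50.0 kcal/mol at ωB97M-V/def2-TZVP: this step's barrier moves by +3.5 kcal/mol between the two. The 73 steps of its class computed alike show +3.6 kcal/mol in the median for that change, eight of ten between +3.2 kcal/mol and +4.0 kcal/mol: this step lies inside that span. The barrier at B3LYP-D3(BJ)/def2-SVP with the class's median added came within 0.4 kcal/mol of the barrier at ωB97M-V/def2-TZVP in eight of ten or more of these steps: allow for as much on a next step of the class. For this step the sum is 50.1 kcal/mol and the barrier at ωB97M-V/def2-TZVP 50.0 kcal/mol: 0.1 kcal/mol apart, within the allowance; without the median added the miss is 3.5 kcal/mol; this step is one of the 73 steps counted.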